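Both paths start from the same two molecules, the azide `CS(=O)(=O)[N:3]=[N+:8]=[N-:2]` and the alkene `CC(=O)[C:1](C)=[CH2:9]`. Labels, for my own use: N3 carries the methylsulfonyl group, N8 is the middle nitrogen, N2 is the bare terminal one. On the alkene, C1 carries a methyl group and the acetyl group, and C9 is the methylene end. Whatever the orientation, the two outer nitrogens of the azide each take one alkene carbon, two new bonds form, and the product is a five-membered ring holding N3, N8, N2, C1 and C9, with a nitrogen-nitrogen double bond inside it.

The fork lies in which nitrogen goes to which carbon. On the substituted carbon at terminal nitrogen path the drawing is `CS(=O)(=O)[N:3]=[N+:8]=[N-:2].CC(=O)[C:1](C)=[CH2:9]>>CC(=O)[C@@:1]1(C)[N:2]=[N:8][N:3](S(C)(=O)=O)[CH2:9]1`: N3-C9 and N2-C1 form, and C1 ends up bonded to the bare nitrogen, giving `CC(=O)[C@]1(C)CN(S(C)(=O)=O)N=N1`. On the substituted carbon at substituted nitrogen path the drawing is `CS(=O)(=O)[N:3]=[N+:8]=[N-:2].CC(=O)[C:1](C)=[CH2:9]>>CC(=O)[C@:1]1(C)[N:3](S(C)(=O)=O)[N:8]=[N:2][CH2:9]1`: N3-C1 and N2-C9 form, and C1 ends up bonded to the nitrogen with the sulfonyl group, giving `CC(=O)[C@@]1(C)CN=NN1S(C)(=O)=O`. Two different rings from one pair of molecules, then. What is open: how long are the forming bonds at each transition state, how high is each barrier, and do the two barriers separate at all? And where the transition states differ, in what?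

Start with the substituted carbon at terminal nitrogen path. At its transition state the reacting atoms form a ring of five atoms, s-cis: the oxygen of the carbonyl group on C1 stands on the same side of its bond to C1 as the double bond C9-C1. Between the two forming bonds, N3-C9 at the transition state of the substituted carbon at terminal nitrogen path, 2.05 Å, is shorter than N2-C1, 2.28 Å. For the bond orders, the bond orders are of Wiberg's kind, in the IAO basis, at B3LYP-D3(BJ)/def2-SVP. In those terms, the two forming bonds have made 35% of their change in bond order on average at the transition state of the substituted carbon at terminal nitrogen path.

Now the other orientation, the substituted carbon at substituted nitrogen path. Its reacting atoms also form a ring of five atoms, again s-cis at the carbonyl group on C1. For its forming bonds, N3-C1 at the transition state of the substituted carbon at substituted nitrogen path, 2.22 Å, is longer than N2-C9, 2.03 Å. Turning to bond order again, the two forming bonds have made 35% of their change in bond order on average at the transition state of the substituted carbon at substituted nitrogen path.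

With both geometries in hand, the next question is how high each barrier stands. Here the level is ωB97M-V/def2-TZVP//B3LYP-D3(BJ)/def2-SVP in the gas phase, energies are told in electronic energy and a barrier is measured from the separated molecules, save where something else is named. Side by side, the barrier in electronic energy above the separated molecules at ωB97M-V/def2-TZVP//B3LYP-D3(BJ)/def2-SVP in the gas phase on the substituted carbon at terminal nitrogen path, 17.2 kcal/mol, and that on the substituted carbon at substituted nitrogen path, 16.7 kcal/mol, are about the same. Put as a gap, the barrier in electronic energy above the separated molecules at ωB97M-V/def2-TZVP//B3LYP-D3(BJ)/def2-SVP in the gas phase of the substituted carbon at substituted nitrogen path and that of the substituted carbon at terminal nitrogen path lie 0.5 kcal/mol apart, which counts as about the same. For the choice between the two rings, the substituted carbon at substituted nitrogen path and the substituted carbon at terminal nitrogen path lie too close to name a winner.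

The products next. The two rings are isomers, and the reaction energy in electronic energy between the separate, relaxed molecules of the two sides at ωB97M-V/def2-TZVP//B3LYP-D3(BJ)/def2-SVP in the gas phase on the substituted carbon at terminal nitrogen path, -28.0 kcal/mol, and that on the substituted carbon at substituted nitrogen path, -28.6 kcal/mol, are about the same.

What about the transition states themselves? As for their place along the paths, the transition state is early in both paths. And how evenly are the two forming bonds made at each saddle point? Here the synchronicity at the transition state of the substituted carbon at substituted nitrogen path, 0.78, is smaller than that at the transition state of the substituted carbon at terminal nitrogen path, 0.86.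

A second pair of barriers belongs in these notes: the barrier in electronic energy above the separated molecules at B3LYP-D3(BJ)/def2-SVP in the gas phase on the substituted carbon at substituted nitrogen path, 8.1 kcal/mol, is lower than that on the substituted carbon at terminal nitrogen path, 9.4 kcal/mol.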